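Start with the bonds, and let the drawing settle them: `C[C:6](=[O:4])[N-:9][N+:8]#[C:1]c1cccc(C(F)(F)F)c1>>C[c:6]1[o:4][c:1](-c2cccc(C(F)(F)F)c2)[n:8][n:9]1`. The step drawn here, read from left to right, is a ring closure of an N-acyl nitrile imine to a 1,3,4-oxadiazole. C1-O4 is the one bond that forms, and no bond breaks outright. C6-O4 drops to a single bond, N9-C6 rises to a double bond, and C1-N8, drawn triple in the reactant, ends up inside the ring.

What sits on these atoms? C6 carries a methyl group, and C1 carries a phenyl ring with a trifluoromethyl group in the meta position. N9 bears the formal negative charge and N8 the formal positive one. O4 is bonded to C6 alone. The ring of the product holds five atoms.

Several things have to be known, and the drawing settles none of them. Does the path pass through an intermediate, or does a single saddle point join its two ends? How far apart are C1 and O4 at that point? How much of each bond change has happened there? The path runs in one stage, and the transition state has a single imaginary frequency of 194i cm-1.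

Now the separation of the two atoms that must meet. The optimised structure has a C1-O4 distance of 2.32 Å at the transition state, against a C1-O4 distance of 1.36 Å at the product end of the path. A distance speaks for one pair of atoms, and the other bonds need a common measure. The bond orders are of Wiberg's kind, in the IAO basis and the charges are IAO charges, at B3LYP-D3(BJ)/def2-SVP. The calculation shows a bond order of 0.21 for C1-O4 at the transition state, and C1-O4 stands at 16% of its change in bond order. What of C6-O4, N9-C6 and C1-N8? The same structure has a bond order of 1.63 for C6-O4, a bond order of 1.21 for N9-C6 and a bond order of 2.21 for C1-N8. Where, then, does this point lie between reactant and product? The saddle point is early.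

Has charge moved on O4 or C1 by the time the transition state is reached? For the oxygen the pair of values is O4 with a charge of -0.47 e at the reactant end of the path and O4 with a charge of -0.47 e at the transition state. On the carbon side the pair is C1 with a charge of 0.09 e at the reactant end of the path and C1 with a charge of 0.18 e at the transition state.

The energy is still open, and it needs a stated convention. Energies are given in electronic energy at ωB97M-V/def2-TZVP//B3LYP-D3(BJ)/def2-SVP in the gas phase, unless something else is named, and a barrier is counted from the minimum at the reactant end of the path. How high is the climb? It comes out as a barrier in electronic energy above the minimum at the reactant end of the path at ωB97M-V/def2-TZVP//B3LYP-D3(BJ)/def2-SVP in the gas phase that comes to 4.4 kcal/mol. And where does the step end? The calculation puts it at a reaction energy of -42.8 kcal/mol in electronic energy between the minima at the two ends of the path at ωB97M-V/def2-TZVP//B3LYP-D3(BJ)/def2-SVP in the gas phase.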